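`[CH:2]#[N+:8][NH-:3].[CH2:5]=[O:1]`

C2-O1 and N3-C5 are the two bonds to be made in `[CH:2]#[N+:8][NH-:3].[CH2:5]=[O:1]>>[CH:2]1=[N:8][NH:3][CH2:5][O:1]1`. As drawn, from left to right, this step is a 1,3-dipolar cycloaddition of a nitrile imine to a carbonyl group. On the left stands the nitrile imine `[CH:2]#[N+:8][NH-:3]`: C2 carries one hydrogen and a triple bond to N8, N8 bears a formal positive charge, and a single bond joins it to N3, which carries one hydrogen and a formal negative charge. Its partner is formaldehyde, `[CH2:5]=[O:1]`, whose C5 carries two hydrogens and a double bond to O1. On the right stands one neutral molecule, `[CH:2]1=[N:8][NH:3][CH2:5][O:1]1`, a five-membered ring of C2, N8, N3, C5 and O1. No pair of bonded atoms comes apart; what goes is multiple bonding. C2-N8 is a double bond in the product, and O1-C5 drops to a single bond. The formal charges of N8 and N3 are gone from the product. All energies are electronic energies in the gas phase; reaction energies are differences between the separate, relaxed molecules of the two sides; the geometries come from B3LYP-D3(BJ)/def2-SVP and stay the same at both levels. From M06-2X/def2-TZVP to ωB97M-V/def2-TZVP this step's reaction energy goes from -59.1 kcal/mol to -59.9 kcal/mol, a shift of -0.8 kcal/mol. Among the 67 steps counted for this class, the same change of level shifts the reaction energy by -2.0 kcal/mol in the median, by -2.9 kcal/mol to -1.3 kcal/mol in eight of ten; among those counted, this step lies over that span. On a further step of the class, the estimate of the reaction energy at ωB97M-V/def2-TZVP is the value at M06-2X/def2-TZVP less 2.0 kcal/mol, usually to within 0.9 kcal/mol (how far that span reaches from its median); that margin is on the change of level alone. Worked on this step, -59.1 kcal/mol less 2.0 kcal/mol makes -61.1 kcal/mol; the calculation at ωB97M-V/def2-TZVP has -59.9 kcal/mol, 1.2 kcal/mol away, outside the margin.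

How often such an estimate holds was counted on some computed cases of the class; for further cases it may hold less often.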